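An acetyl group and two methyl groups sit on the reacting atoms of the step `CC(=O)/[CH:5]=[N+:2](/C)[O-:4].C[C:1]#[CH:9]>>CC(=O)[C@@H:5]1[N:2](C)[O:4][CH:9]=[C:1]1C`. On the nitrone, C5 carries the acetyl group through its carbonyl carbon and also carries one hydrogen, and N2 carries a methyl group. N2 bears the formal positive charge, and O4, which has no further substituent, bears the formal negative charge. On the alkyne, C1 carries the other methyl group and C9 carries one hydrogen, so the triple bond is a terminal one. The step drawn here, read from left to right, is a 1,3-dipolar cycloaddition of a nitrone to an alkyne.

Reading the labels across the arrow gives the connectivity of the product. C5-C1 forms between the acetyl-bearing carbon of the nitrone and the methyl-bearing carbon of the alkyne. O4-C9 forms between the oxygen of the nitrone and the hydrogen-bearing carbon of the alkyne. These are the two bonds that form, and none is drawn as breaking. C5-N2 drops to a single bond, and C1-C9 drops to a double bond. N2-O4 is drawn as a single bond on both sides. The chain C5, N2, O4 of the nitrone and the pair C1, C9 of the alkyne thus close into a five-membered ring, which runs C5, N2, O4, C9, C1 and back to C5. In the product, the acetyl group stays on C5, which also keeps its hydrogen and is drawn as a stereocentre. The methyl group stays on N2, which has three single bonds, to C5, O4 and the methyl carbon, and no formal charge. O4 has two single bonds, to N2 and C9, and no formal charge either. The double bond of the ring joins C9, which keeps its hydrogen, to C1, which keeps its methyl group. The acetyl group on C5 and the methyl group on C1 therefore stand on neighbouring ring atoms, and N2, with its methyl group, is the other ring neighbour of C5.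

How far a bond has come means the share that it has made of its change in Wiberg bond order between the path's two ends; energies are electronic, at B3LYP-D3(BJ)/def2-SVP, in the gas phase, counted from the complex of the two partners. 16.9 kcal/mol up to the saddle point, -38.4 kcal/mol from end to end of the path. The saddle point has C5-C1 at 2.24 Å (bond order 0.31) and O4-C9 at 2.02 Å (bond order 0.37). The 223 steps of its class, computed alike, have a median of 31% for how far the two forming bonds have come at the saddle point, and eight of ten lie between 28% and 33%; here it is 33% on the mean: this step lies at the upper edge of that span, within a point of its end. Up to a reaction energy of -43.3 kcal/mol, their median, these steps make up the more downhill half, with saddle points at a median of 29%; the other half at 32%: in this class the bonds have come less far at the saddle points of the more downhill steps; this step is of the less downhill half. Three classes computed alike, in the order of their median reaction energies, each with that median and with the median of how far the bonds have come at its saddle points: this step's class, 223 steps: -43.3 kcal/mol, 31%; a cycloreversion of a primary ozonide to a carbonyl oxide and a carbonyl compound, 32 steps: -10.1 kcal/mol, 54%; a retro-hetero-Diels-Alder loss of carbon dioxide from a 3,6-dihydro-2-pyranone to a diene, 409 steps: -0.4 kcal/mol, 53%. A next step of this step's class has 3 points to allow for around the class's median: eight of ten or more of its steps keep within that; less far the more downhill that next step is.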